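I start with the drawing. The reactant is `N/[C:1](=[N:2]\O)[CH2:5][CH:8]=O`. C1 carries an amino group and is double-bonded to N2. N2 carries a hydroxyl group. On the other side of C1 sits the methylene carbon C5. C5 holds C8, the carbon of the formyl group.

Now the product, `N[C:1]([N:2](O)[CH:8]=O)=[CH2:5]`. The formyl group has moved. C8-N2 forms. C5-C8 breaks. C5-C1 rises to a double bond. C1-N2 drops to a single bond. The formyl carbon travels from one end of a three-atom chain to the other. I count the reacting atoms: C5, C1, N2, C8. They make a ring of four atoms at the transition state.

What would one expect from the structures alone? The forecaster reasoned that a four-membered arrangement should give poor overlap, so it expected a costly climb. The forecaster pictured an internal transfer of the formyl group. It reasoned that N2 has a lone pair and that C8 should attract it because of the oxygen on C8. The forecaster expected N2 to reach for C8 at the outset. It thought that the bond from C5 to C8 would give way only once that contact had grown. The forecaster therefore expected a single saddle point but a path in two stages, addition and then fragmentation. It guessed that the saddle point would sit midway in overall progress.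

Now I walk the path. I fix my conventions once. On the energies, what follows is electronic energy at B3LYP-D3(BJ)/def2-SVP in the gas phase wherever nothing else is named, with each barrier counted from the minimum at the reactant end of the path. On the bonding, the bond orders are of Wiberg's kind, in the IAO basis and the charges are IAO charges.

I go straight to the top. There I look at the two bonds to C8 side by side. The calculation gives this much: 52% into the stretch of the path in which the bonds change, the electronic energy at B3LYP-D3(BJ)/def2-SVP in the gas phase stands at 42.2 kcal/mol above the minimum at the reactant end of the path; C8-N2 is 1.52 Å long (bond order 0.79), C5-C8 is 1.94 Å long (0.55). Where on the path is the saddle point? The transition state lies at 52% of the stretch of the path in which the bonds change. On that location, the blind forecast that the transition state would be central holds: judged by how far the bond changes have come, the transition state is central.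

How high is the climb? The calculation gives a barrier of 42.2 kcal/mol in electronic energy above the minimum at the reactant end of the path at B3LYP-D3(BJ)/def2-SVP in the gas phase. With the second functional on the same geometry it gives a barrier of 44.6 kcal/mol in electronic energy above the minimum at the reactant end of the path at ωB97M-V/def2-TZVP//B3LYP-D3(BJ)/def2-SVP in the gas phase. On the height, the blind forecast of 48.0 kcal/mol for the barrier in electronic energy above the minimum at the reactant end of the path at B3LYP-D3(BJ)/def2-SVP in the gas phase came out 5.8 kcal/mol too high.

Next I ask how the two bonds to C8 share the work. I commit to the midpoints of each. The calculation finds that C8-N2 is half changed at 41% of the stretch of the path in which the bonds change. It also finds that C5-C8 is half changed at 53% of that stretch. At the saddle point itself, at the transition state, C8-N2 is further along than C5-C8. On the sequence along the whole path, the blind forecast that C8-N2 would change before C5-C8 along the path has the numbers leaning its way: they put C8-N2 ahead, though not by enough on every measure for a firm call. On the number of stages, the forecast that the path would run in two stages does not hold: along the path the bonds change in one stage.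

One stop remains, the product end. I look at whether C8 still has any tie to C5 there, and at what the link to N2 has become. The calculation has it that 99% into the stretch of the path in which the bonds change, the electronic energy at B3LYP-D3(BJ)/def2-SVP in the gas phase stands at 11.2 kcal/mol above the minimum at the reactant end of the path; C8-N2 is 1.40 Å long (bond order 1.09), C5-C8 is 2.72 Å long (0.02).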